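Start with the two molecules as drawn, `COC(OC)[C:9](=[O:8])[CH:3]=[C:7]=[O:6]` and `C[C:4]#[CH:10]`. What sits on the reacting atoms? In the larger molecule, C9 is doubly bonded to O8 and also carries a carbon with two methoxy groups. Next to C9 stands C3, which bears one hydrogen and is doubly bonded to C7, and C7 in turn is doubly bonded to O6. You can trace a chain of four atoms, O8, C9, C3, C7, and its two ends are O8 and C7. In the alkyne, C4 bears the methyl group and C10 bears only a hydrogen. Each product holds a ring of six atoms.

So which way round can the alkyne go? There are two ways. On the path with the substituted carbon at the ketene carbon, `COC(OC)[C:9](=[O:8])[CH:3]=[C:7]=[O:6].C[C:4]#[CH:10]>>COC(OC)[c:9]1[o:8][cH:10][c:4](C)[c:7](=[O:6])[cH:3]1`, O8-C10 forms and C7-C4 forms. On the path with the substituted carbon at the acyl oxygen, `COC(OC)[C:9](=[O:8])[CH:3]=[C:7]=[O:6].C[C:4]#[CH:10]>>COC(OC)[c:9]1[o:8][c:4](C)[cH:10][c:7](=[O:6])[cH:3]1`, O8-C4 forms and C7-C10 forms. On both paths O8-C9 drops to a single bond, C3-C7 drops to a single bond, C4-C10 drops from a triple to a double bond, and C9-C3 gains double-bond character.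

What would you guess from the structures alone? The forecaster reasoned that C7 should be strongly electrophilic and that O8 should be the nucleophilic end. The forecaster argued that the methyl group would push electron density toward C10. Any positive charge would be best accommodated on C4, the forecaster reasoned. That pairing would join C10 to C7 and C4 to O8. The other pairing would leave C10 poorly stabilised as it carried positive character toward O8. The forecaster expected that the path with the substituted carbon at the acyl oxygen would have the lower barrier. The forecaster guessed a size for that gap as well.

Now the energies. Unless something else is named, an energy here is an electronic energy at ωB97M-V/def2-TZVP on geometries from B3LYP-D3(BJ)/def2-SVP in the gas phase, and a barrier is counted from the separated molecules. The blind forecast that the substituted carbon at acyl oxygen path would have the lower barrier holds: the barrier in electronic energy above the separated molecules at ωB97M-V/def2-TZVP//B3LYP-D3(BJ)/def2-SVP in the gas phase on the substituted carbon at ketene carbon path, 25.5 kcal/mol, is higher than that on the substituted carbon at acyl oxygen path, 20.9 kcal/mol. On the size of the gap, the blind forecast of 3.5 kcal/mol for the gap by which the substituted carbon at acyl oxygen path would lie below the other, both barriers taken in electronic energy above the separated molecules at ωB97M-V/def2-TZVP//B3LYP-D3(BJ)/def2-SVP in the gas phase, came out 1.1 kcal/mol too small, which counts as a hit. The substituted carbon at acyl oxygen path is favoured over the substituted carbon at ketene carbon path, of the paths computed, and the barrier in electronic energy above the separated molecules at ωB97M-V/def2-TZVP//B3LYP-D3(BJ)/def2-SVP in the gas phase of the substituted carbon at ketene carbon path lies 4.6 kcal/mol above that of the substituted carbon at acyl oxygen path.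

And the products? The reaction energy in electronic energy between the separate, relaxed molecules of the two sides at ωB97M-V/def2-TZVP//B3LYP-D3(BJ)/def2-SVP in the gas phase on the substituted carbon at acyl oxygen path, -57.3 kcal/mol, is lower than that on the substituted carbon at ketene carbon path, -55.3 kcal/mol.

What do the two transition states look like? You need a measure of how far each new bond has come, and here the bond orders are of Wiberg's kind, in the IAO basis, at B3LYP-D3(BJ)/def2-SVP. Take the path with the substituted carbon at the ketene carbon: O8-C10 stands at 18% of its change in bond order at the transition state of the substituted carbon at ketene carbon path, and C7-C4 stands at 31% of its change in bond order. Now turn to the path with the substituted carbon at the acyl oxygen: O8-C4 stands at 13% of its change in bond order at the transition state of the substituted carbon at acyl oxygen path, and C7-C10 stands at 35% of its change in bond order. Within that pair, at the transition state of the substituted carbon at acyl oxygen path, O8-C4 is less advanced than C7-C10.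

How evenly does each path make its two bonds? The synchronicity at the transition state of the substituted carbon at acyl oxygen path, 0.54, is smaller than that at the transition state of the substituted carbon at ketene carbon path, 0.75. And how far along the path does each transition state stand? The mean share of their change in bond order that the two forming bonds have made at the transition state of the substituted carbon at acyl oxygen path, 24%, and that at the transition state of the substituted carbon at ketene carbon path, 25%, are about the same, and the transition state is early in both paths.

Finally, look at the two barriers from the geometry calculations: the barrier in electronic energy above the separated molecules at B3LYP-D3(BJ)/def2-SVP in the gas phase on the substituted carbon at ketene carbon path, 18.6 kcal/mol, is higher than that on the substituted carbon at acyl oxygen path, 14.5 kcal/mol.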